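Start with what the forecaster could see, and what not. It had the drawn structures, the list of bonds that change, and the question; it had no number from any calculation. You can read the same things off the reaction yourself: `C[C:3](N)([OH:9])[CH:7](O)[CH:5]=[O:6]>>C[C:3](N)=[O:9].O/[CH:7]=[CH:5]\[OH:6]`. In the reactant `C[C:3](N)([OH:9])[CH:7](O)[CH:5]=[O:6]`, C3 carries a methyl group, an amino group and the hydroxyl group O9-H9, and it is joined to C7, which bears a hydroxyl group of its own and the aldehyde carbon C5. O9-H9 breaks, O6-H9 forms, and C3-C7 breaks. C3-O9 rises to a double bond, C7-C5 rises to a double bond, and C5-O6 drops to a single bond. The reacting atoms make a ring of six, and the products are `CC(N)=O` and `O/C=C\O`.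

How did the forecaster get from there to a barrier? The forecaster reasoned that the amino group on C3 should ease the step by supporting the carbonyl group that develops there. It thought the hydroxyl group on C7 would help the enol that forms. Still, the forecaster argued that cutting a carbon-carbon bond and an oxygen-hydrogen bond in one motion should keep the climb costly. For the geometry, the forecaster pictured C3-C7 stretched but still holding, and it expected H9 to sit between the two oxygen atoms. The forecaster judged that both changes would be about midway, so it expected a central transition state.

Now to the calculation, geometry to begin with. The saddle point it finds shows 1.56 Å for O6-H9 and 1.02 Å for O9-H9 and 2.22 Å for C3-C7 at the transition state, with a single imaginary frequency of 306i cm-1. Where is the proton, then? O6-H9 at the transition state, 1.56 Å, is longer than O9-H9, 1.02 Å. To say how far each bond has gone you need a convention: bond orders are Wiberg bond orders in the IAO basis and charges are IAO charges, at B3LYP-D3(BJ)/def2-SVP. By that count, C3-C7 stands at 64% of its change in bond order at the transition state, while O6-H9 stands at 21% of its change in bond order. For the donor bond, O9-H9 stands at 21% of its change in bond order. Which motion carries the system across the saddle? In the calculation, C3-C7 makes up 53% of the stretching of the three forming and breaking bonds in the imaginary mode, and O6-H9 makes up 43% of the stretching of the three forming and breaking bonds in the imaginary mode. As for the sequence, along the path O6-H9 lags behind C3-C7, and the path runs in one stage.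

Only now do you need energies, and again a convention: unless something else is named, an energy here is an electronic energy at ωB97M-V/def2-TZVP on geometries from B3LYP-D3(BJ)/def2-SVP in the gas phase, and a barrier is counted from the minimum at the reactant end of the path. The calculation gives a barrier of 26.9 kcal/mol in electronic energy above the minimum at the reactant end of the path at ωB97M-V/def2-TZVP//B3LYP-D3(BJ)/def2-SVP in the gas phase. For the whole step it gives a reaction energy of -7.8 kcal/mol in electronic energy between the minima at the two ends of the path at ωB97M-V/def2-TZVP//B3LYP-D3(BJ)/def2-SVP in the gas phase.

That leaves the guesses, one at a time. On the carbon-carbon distance, the blind forecast of 2.10 Å for C3-C7 at the transition state came out 0.12 Å too short, which counts as a hit. On the proton's distance from the receiving oxygen, the forecast of 1.25 Å for O6-H9 came out 0.31 Å too short. On the height of the climb, the blind forecast of 34.0 kcal/mol for the barrier in electronic energy above the minimum at the reactant end of the path at ωB97M-V/def2-TZVP//B3LYP-D3(BJ)/def2-SVP in the gas phase came out 7.1 kcal/mol too high. On the place of the saddle point along the path, the blind forecast that the transition state would be central does not hold: this is an early transition state.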